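Lay the two starting materials side by side: `C[C@H:6]1[O:3][CH:7]=[C:8]1Br` and `CCOC(=O)[C:8]1=[CH:7][O:3][C@@H:6]1C`. Each is a four-membered ring holding one oxygen. O3 is joined to C6 and C7, and C7 carries a double bond to C8, which closes the ring back to C6. C6 bears a methyl group and a hydrogen, and C7 bears one hydrogen. The single change sits on C8: a bromine in the bromo member, an ester group in the ethoxycarbonyl member. In the step, O3-C6 breaks, O3-C7 rises to a double bond, C7-C8 drops to a single bond and C8-C6 rises to a double bond. The ring opens to the aldehydes `C/C=C(\Br)C=O` and `C/C=C(/C=O)C(=O)OCC`. The varied group therefore stands directly on a reacting atom, the central carbon of the new chain.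

The forecaster pictured electron density drifting into a four-centre array over O3, C7, C8 and C6 at the transition state. The forecaster judged that bromine would add little stabilization there. It reasoned that the bromine lone pairs would already be conjugated with the ring double bond in the reactant, so nothing new would be gained. The forecaster expected the ester carbonyl to accept density from the larger array at C8. The forecaster expected the ethoxycarbonyl member to have the lower barrier and guessed at the size of the gap.

Energies are given in electronic energy at ωB97M-V/def2-TZVP//B3LYP-D3(BJ)/def2-SVP in the gas phase, unless something else is named, and a barrier is counted from the reactant at its lowest located minimum. The blind forecast that the ethoxycarbonyl member would have the lower barrier holds: the barrier in electronic energy above the reactant at its lowest located minimum at ωB97M-V/def2-TZVP//B3LYP-D3(BJ)/def2-SVP in the gas phase for the bromo member, 26.0 kcal/mol, is higher than that for the ethoxycarbonyl member, 23.0 kcal/mol. Concerning the size of the gap, the blind forecast of 2.0 kcal/mol for the gap by which the ethoxycarbonyl member would lie below the other, both barriers taken in electronic energy above the reactant at its lowest located minimum at ωB97M-V/def2-TZVP//B3LYP-D3(BJ)/def2-SVP in the gas phase, came out 1.0 kcal/mol too small, which counts as a hit. With bromine on C8 in place of the ester, the barrier in electronic energy above the reactant at its lowest located minimum at ωB97M-V/def2-TZVP//B3LYP-D3(BJ)/def2-SVP in the gas phase of the bromo member lies 3.0 kcal/mol above that of the ethoxycarbonyl member.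

Now the transition states of the two members. Bond orders are Wiberg bond orders in the IAO basis and charges are IAO charges, at B3LYP-D3(BJ)/def2-SVP. The breaking bond is O3-C6, and its carbon end stands right beside C8. The charge on C6 at the transition state of the ethoxycarbonyl member, 0.14 e, is more positive than that at the transition state of the bromo member, 0.11 e. At the oxygen end of the same bond, the charge on O3 at the transition state of the ethoxycarbonyl member, -0.41 e, and that at the transition state of the bromo member, -0.41 e, are about the same. Along the reaction path, the transition state is central in both members.

On the product side, both rings have opened to the aldehydes drawn above, and the reaction energy in electronic energy between the separate, relaxed molecules of the two sides at ωB97M-V/def2-TZVP//B3LYP-D3(BJ)/def2-SVP in the gas phase for the bromo member, -26.2 kcal/mol, is lower than that for the ethoxycarbonyl member, -19.0 kcal/mol. At the level of the geometries themselves, the barrier in electronic energy above the reactant at its lowest located minimum at B3LYP-D3(BJ)/def2-SVP in the gas phase for the bromo member, 22.9 kcal/mol, is higher than that for the ethoxycarbonyl member, 19.8 kcal/mol.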